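Start with what hangs on the chain in `C=C/[CH:9]=[C:5](OC(C)C)\[CH:3]=[CH:7]/[CH3:8]>>C=C[CH2:9]/[C:5](OC(C)C)=[CH:3]\[CH:7]=[CH2:8]`. C8 is a methyl end on C7, and C7 is double-bonded to C3. C3 links C7 to C5. C5 carries the isopropoxy group and is double-bonded to C9, and C9 carries a vinyl group. In the product the former H8 sits on C9. The H8-C8 bond breaks and the H8-C9 bond forms. C7-C3 drops to a single bond and C8-C7 rises to a double bond. C5-C9 drops to a single bond and C3-C5 rises to a double bond.

The step drawn here, read from left to right, is a [1,5]-sigmatropic hydrogen shift.

The forecaster thought that bridging C8 and C9 would be hard work for the hydrogen. The forecaster reasoned that the alkoxy group on C5 would help the shift along. The forecaster reasoned that the vinyl group on C9 would lose its conjugation with the rest of the chain. It judged that trading an internal double bond for a terminal one would cost energy as well. The forecaster concluded that the product should lie above the reactant. It reasoned that this cost should push the barrier up.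

To put energies on this path, unless the sentence names something else, read every energy as electronic energy at ωB97M-V/def2-TZVP on geometries from B3LYP-D3(BJ)/def2-SVP in the gas phase and every barrier as measured from the reactant at its lowest located minimum. The calculation puts the climb at a barrier of 40.6 kcal/mol above the reactant at its lowest located minimum, in electronic energy at ωB97M-V/def2-TZVP//B3LYP-D3(BJ)/def2-SVP in the gas phase. The blind forecast of 35.0 kcal/mol for the barrier in electronic energy above the reactant at its lowest located minimum at ωB97M-V/def2-TZVP//B3LYP-D3(BJ)/def2-SVP in the gas phase came out 5.6 kcal/mol too low.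

The next kind of energy brings a barrier of 37.7 kcal/mol above the reactant at its lowest located minimum, in electronic energy with zero-point energy at ωB97M-V/def2-TZVP//B3LYP-D3(BJ)/def2-SVP in the gas phase. One step further stands a barrier of 36.8 kcal/mol above the reactant at its lowest located minimum, in enthalpy at ωB97M-V/def2-TZVP//B3LYP-D3(BJ)/def2-SVP in the gas phase. Then comes a barrier of 39.4 kcal/mol above the reactant at its lowest located minimum, in free energy (harmonic, 1 atm) at ωB97M-V/def2-TZVP//B3LYP-D3(BJ)/def2-SVP in the gas phase. Moving the standard state gives a barrier of 39.4 kcal/mol above the reactant at its lowest located minimum, in free energy (harmonic, 1 M) at ωB97M-V/def2-TZVP//B3LYP-D3(BJ)/def2-SVP in the gas phase.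

The treatment of low modes after Grimme gives each vibration an entropy between that of a harmonic oscillator and that of a free rotor, closer to the rotor the softer the vibration, and it keeps zero-point energy and enthalpy harmonic. With that treatment the saddle point stands at a barrier of 38.8 kcal/mol above the reactant at its lowest located minimum, in free energy (low modes after Grimme, 1 atm) at ωB97M-V/def2-TZVP//B3LYP-D3(BJ)/def2-SVP in the gas phase. The other standard state brings a barrier of 38.8 kcal/mol above the reactant at its lowest located minimum, in free energy (low modes after Grimme, 1 M) at ωB97M-V/def2-TZVP//B3LYP-D3(BJ)/def2-SVP in the gas phase.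

Now to where the step leads. The step shows a reaction energy of -0.1 kcal/mol between the minima at the two ends of the path, in electronic energy at ωB97M-V/def2-TZVP//B3LYP-D3(BJ)/def2-SVP in the gas phase. The path has a reaction energy of 1.7 kcal/mol between the minima at the two ends of the path, in electronic energy at B3LYP-D3(BJ)/def2-SVP in the gas phase. The calculation gives a reaction energy of 1.1 kcal/mol between the reactant and the product, each at its lowest located minimum, in electronic energy at ωB97M-V/def2-TZVP//B3LYP-D3(BJ)/def2-SVP in the gas phase. The blind forecast of 5.5 kcal/mol for the reaction energy in electronic energy between the reactant and the product, each at its lowest located minimum at ωB97M-V/def2-TZVP//B3LYP-D3(BJ)/def2-SVP in the gas phase came out 4.4 kcal/mol too high.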